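`C[N+:8](C)([CH2:9][CH3:2])[CH-:6]C#N`

Which bond at the transition state answers to the group on C6 when a hydrogen moves onto that carbon and ethene leaves? The cyano member is drawn as `C[N+:8](C)([CH2:9][CH3:2])[CH-:6]C#N>>[CH2:2]=[CH2:9].C[N:8](C)[CH2:6]C#N`. Its partner is the 4-bromophenyl member, `C[N+:8](C)([CH2:9][CH3:2])[CH-:6][c:5]1ccc(Br)cc1`. In each, N8 bears a formal positive charge and four carbon neighbours: two methyl groups, C9 of an ethyl group, and C6, which bears a formal negative charge. H2 sits on C2, the terminal carbon of the ethyl group. In the step, H2-C6 forms, H2-C2 breaks and C9-N8 breaks, while C2-C9 rises to a double bond. The two reactions differ at one position alone: C6 carries the cyano group in one and the 4-bromophenyl group in the other. That position is an atom that gains a bond, the bond to H2. What does the change do to the barrier? How long are the forming and breaking bonds at each transition state? Where does each step end?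

What follows is electronic energy at ωB97M-V/def2-TZVP on geometries from B3LYP-D3(BJ)/def2-SVP in the gas phase wherever nothing else is named, with each barrier counted from the reactant at its lowest located minimum. In the calculation, from the cyano member to the 4-bromophenyl member the barrier in electronic energy above the reactant at its lowest located minimum at ωB97M-V/def2-TZVP//B3LYP-D3(BJ)/def2-SVP in the gas phase goes down by 7.0 kcal/mol, from 26.0 kcal/mol to 19.0 kcal/mol.

The group stands on C6. The next bond to ask about is H2-C6. The bond orders are of Wiberg's kind, in the IAO basis, at B3LYP-D3(BJ)/def2-SVP. For the bond forming at the group's own carbon, H2-C6 at the transition state of the 4-bromophenyl member, 1.68 Å, is longer than that bond at the transition state of the cyano member, 1.60 Å. At the other end of the ethyl group, C9-N8 at the transition state of the 4-bromophenyl member, 2.24 Å, is longer than that bond at the transition state of the cyano member, 2.19 Å. For the remaining quantities, the two members are about the same in the H2-C2 distance and the mean share of their change in bond order that the three forming and breaking bonds have made, all at the transition state. Bond against bond, H2-C2 and H2-C6 are about equally far along at the transition state of the cyano member, and at the transition state of the cyano member, H2-C6 is less advanced than C9-N8. The same comparison for the other reaction gives this: H2-C2 and H2-C6 are about equally far along at the transition state of the 4-bromophenyl member, and at the transition state of the 4-bromophenyl member, H2-C6 is less advanced than C9-N8.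

How evenly do the three bonds change? The synchronicity at the transition state of the cyano member, 0.77, is larger than that at the transition state of the 4-bromophenyl member, 0.68. Along the path, the transition state is central in both members.

The products are ethene and an amine, `CN(C)CC#N` from the cyano member and `CN(C)Cc1ccc(Br)cc1` from the 4-bromophenyl member. For the full step, the reaction energy in electronic energy between the separate, relaxed molecules of the two sides at ωB97M-V/def2-TZVP//B3LYP-D3(BJ)/def2-SVP in the gas phase for the cyano member, -14.8 kcal/mol, is higher than that for the 4-bromophenyl member, -27.9 kcal/mol.

Does the H2-C6 distance at the transition state go along with the barrier here? In this pair the lower barrier in electronic energy above the reactant at its lowest located minimum at ωB97M-V/def2-TZVP//B3LYP-D3(BJ)/def2-SVP in the gas phase goes with the longer H2-C6 distance at the transition state.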